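`CCS/[CH:7]=[CH:1]/[CH:2]=[CH2:4].CO/[CH:9]=[CH:5]/C#N`

The ring of atoms where the bonds change has six members at the transition state, which is exo: C7, C1, C2 and C4 from one molecule, C9 and C5 from the other. Written out, the step is `CCS/[CH:7]=[CH:1]/[CH:2]=[CH2:4].CO/[CH:9]=[CH:5]/C#N>>CCS[C@@H:7]1[CH:1]=[CH:2][CH2:4][C@H:9](OC)[C@H:5]1C#N`. As drawn, from left to right, this step is a Diels-Alder reaction.

Reading the drawing: C4-C9 forms and C7-C5 forms. C2-C1 rises to a double bond, and C4-C2, C1-C7 and C9-C5 each drop to a single bond. The ethylthio group stays on C7, the methoxy group on C9 and the cyano group on C5.

That makes one saddle point, and I want its height. But height in what? What does the number become as the kind of energy changes, from bare electronic energy through to free energy? What happens when the structures stay put and the level changes? What does a continuum medium do to it? And where does the step end up?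

Convention for everything below: unless something else is named, barriers are counted from the separated molecules and given in electronic energy, in the gas phase, at ωB97M-V/def2-TZVP//B3LYP-D3(BJ)/def2-SVP. On that footing the calculation gives a barrier of 23.1 kcal/mol in electronic energy above the separated molecules at ωB97M-V/def2-TZVP//B3LYP-D3(BJ)/def2-SVP in the gas phase.

Now the ladder of energy kinds, one rung at a time. With zero-point energy included, the saddle point comes out with a barrier of 24.6 kcal/mol in electronic energy with zero-point energy above the separated molecules at ωB97M-V/def2-TZVP//B3LYP-D3(BJ)/def2-SVP in the gas phase. Enthalpy brings a barrier of 23.8 kcal/mol in enthalpy above the separated molecules at ωB97M-V/def2-TZVP//B3LYP-D3(BJ)/def2-SVP in the gas phase. The free energy rung carries a barrier of 38.1 kcal/mol in free energy (harmonic, 1 atm) above the separated molecules at ωB97M-V/def2-TZVP//B3LYP-D3(BJ)/def2-SVP in the gas phase. Switching the low modes to Grimme's treatment, I note a barrier of 38.9 kcal/mol in free energy (low modes after Grimme, 1 atm) above the separated molecules at ωB97M-V/def2-TZVP//B3LYP-D3(BJ)/def2-SVP in the gas phase.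

A standard state is the reference concentration or pressure that each species is taken to have when its free energy is quoted, and for dissolved species it is a fixed concentration.

On the concentration-based standard state, the harmonic free energy shows a barrier of 36.2 kcal/mol in free energy (harmonic, 1 M) above the separated molecules at ωB97M-V/def2-TZVP//B3LYP-D3(BJ)/def2-SVP in the gas phase. The low-mode version shows a barrier of 37.0 kcal/mol in free energy (low modes after Grimme, 1 M) above the separated molecules at ωB97M-V/def2-TZVP//B3LYP-D3(BJ)/def2-SVP in the gas phase.

Next, hold the structures and swap the method. Keeping the structures of the saddle point and of the minima on both sides as B3LYP-D3(BJ)/def2-SVP gave them, the barrier in electronic energy above the separated molecules in the gas phase is 15.6 kcal/mol at B3LYP-D3(BJ)/def2-SVP, 20.0 kcal/mol at M06-2X/6-311+G(d,p), 22.3 kcal/mol at M06-2X/def2-TZVP, 16.3 kcal/mol at PBE0-D3(BJ)/def2-TZVP and 23.1 kcal/mol at ωB97M-V/def2-TZVP. Taking the comparisons one at a time, in electronic energy in the gas phase, the change from B3LYP-D3(BJ)/def2-SVP to M06-2X/6-311+G(d,p)//B3LYP-D3(BJ)/def2-SVP raises the barrier, counted from the separated molecules, by 4.4 kcal/mol. Next in line, in electronic energy in the gas phase, the change from B3LYP-D3(BJ)/def2-SVP to M06-2X/def2-TZVP//B3LYP-D3(BJ)/def2-SVP raises the barrier, counted from the separated molecules, by 6.7 kcal/mol. And for the remaining comparison, in electronic energy in the gas phase, the change from B3LYP-D3(BJ)/def2-SVP to PBE0-D3(BJ)/def2-TZVP//B3LYP-D3(BJ)/def2-SVP moves the barrier, counted from the separated molecules, by 0.7 kcal/mol: the two values count as about the same.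

Continuum media come last, four entries in all. At B3LYP-D3(BJ)/def2-SVP, in electronic energy, a conductor-like polarizable continuum model of acetonitrile in place of the gas phase raises the barrier, counted from the separated molecules, by 2.7 kcal/mol. With the second model of that solvent, at B3LYP-D3(BJ)/def2-SVP, in electronic energy, the SMD (solvation model based on density) continuum model of acetonitrile in place of the gas phase raises the barrier, counted from the separated molecules, by 2.1 kcal/mol. Turning to the other solvent, at B3LYP-D3(BJ)/def2-SVP, in electronic energy, a conductor-like polarizable continuum model of toluene in place of the gas phase raises the barrier, counted from the separated molecules, by 1.4 kcal/mol. Its second model completes the set: at B3LYP-D3(BJ)/def2-SVP, in electronic energy, the SMD (solvation model based on density) continuum model of toluene in place of the gas phase raises the barrier, counted from the separated molecules, by 1.3 kcal/mol.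

Then the end of the path. The step has a -26.5 kcal/mol reaction energy in electronic energy between the minima at the two ends of the path at ωB97M-V/def2-TZVP//B3LYP-D3(BJ)/def2-SVP in the gas phase. The geometry's own method gives a -20.7 kcal/mol reaction energy in electronic energy between the minima at the two ends of the path at B3LYP-D3(BJ)/def2-SVP in the gas phase.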